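`COc1ccccc1[B:2](C)[CH2:6][C:8]#[N:3]`

Let us start with what sits around boron. B2 carries a methyl group, an aryl ring with a methoxy group ortho to boron, and the methylene carbon C6. C6 is joined to C8, the carbon of the cyano group, and N3 stands at the far end of that group. We write the step on the board: `COc1ccccc1[B:2](C)[CH2:6][C:8]#[N:3]>>COc1ccccc1[B:2](C)[N:3]=[C:8]=[CH2:6]`. The step drawn here, read from left to right, is a 1,3 shift of boron from carbon to nitrogen in alpha-boryl nitriles. Reading the two sides, we see the B2-N3 bond form and the B2-C6 bond break. C6-C8 rises to a double bond, and the drawing turns the triple bond C8-N3 into a double bond. C8 then stands between two double bonds.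

What should such a shift cost? The forecaster reasoned that boron would pass through a cyclic transition state holding B2, C6, C8 and N3 while the nitrile bent. It thought such an arrangement would be intrinsically costly. The forecaster argued that the methoxy oxygen could coordinate boron and partly fill its empty orbital, which is probably mistaken, since such a contact would have to close a strained four-membered ring. On the forecaster's premise, that contact would stabilise the reactant and would compete with N3 for boron. N3 would then have to displace that contact, and this should raise the barrier. For the end of the path, the forecaster reasoned that turning a nitrile into a ketenimine would cost energy. It argued that trading a boron-carbon bond for a boron-nitrogen bond would recover that cost, and that the two effects should nearly cancel. One would expect a step slightly downhill.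

Before any energy goes on the board: the setting, unless another is named: electronic energy, ωB97M-V/def2-TZVP//B3LYP-D3(BJ)/def2-SVP, the gas phase, with a barrier measured from the reactant at its lowest located minimum. Now the climb itself. The calculation finds a barrier that comes to 28.8 kcal/mol above the reactant at its lowest located minimum, in electronic energy at ωB97M-V/def2-TZVP//B3LYP-D3(BJ)/def2-SVP in the gas phase. The blind forecast of 25.0 kcal/mol for the barrier in electronic energy above the reactant at its lowest located minimum at ωB97M-V/def2-TZVP//B3LYP-D3(BJ)/def2-SVP in the gas phase came out 3.8 kcal/mol too low.

We go on through the other kinds of energy, one term at a time. Zero-point energy is the vibrational energy that a molecule keeps even in its lowest vibrational state. With that term included we write a barrier that comes to 27.9 kcal/mol above the reactant at its lowest located minimum, in electronic energy with zero-point energy at ωB97M-V/def2-TZVP//B3LYP-D3(BJ)/def2-SVP in the gas phase. Enthalpy is next, and there the calculation has a barrier that comes to 27.4 kcal/mol above the reactant at its lowest located minimum, in enthalpy at ωB97M-V/def2-TZVP//B3LYP-D3(BJ)/def2-SVP in the gas phase. Free energy in the harmonic treatment then stands on the board as a barrier that comes to 28.8 kcal/mol above the reactant at its lowest located minimum, in free energy (harmonic, 1 atm) at ωB97M-V/def2-TZVP//B3LYP-D3(BJ)/def2-SVP in the gas phase. Handling the low modes after Grimme brings a barrier that comes to 28.5 kcal/mol above the reactant at its lowest located minimum, in free energy (low modes after Grimme, 1 atm) at ωB97M-V/def2-TZVP//B3LYP-D3(BJ)/def2-SVP in the gas phase. Passing to the other standard state, we note a barrier that comes to 28.5 kcal/mol above the reactant at its lowest located minimum, in free energy (low modes after Grimme, 1 M) at ωB97M-V/def2-TZVP//B3LYP-D3(BJ)/def2-SVP in the gas phase.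

Now to where the step leads. The path closes with a 0.5 kcal/mol reaction energy between the minima at the two ends of the path, in electronic energy at ωB97M-V/def2-TZVP//B3LYP-D3(BJ)/def2-SVP in the gas phase. We also note a -6.6 kcal/mol reaction energy between the minima at the two ends of the path, in electronic energy at B3LYP-D3(BJ)/def2-SVP in the gas phase. Our third entry is a 2.7 kcal/mol reaction energy between the reactant and the product, each at its lowest located minimum, in electronic energy at ωB97M-V/def2-TZVP//B3LYP-D3(BJ)/def2-SVP in the gas phase. The blind forecast of -2.0 kcal/mol for the reaction energy in electronic energy between the reactant and the product, each at its lowest located minimum at ωB97M-V/def2-TZVP//B3LYP-D3(BJ)/def2-SVP in the gas phase came out 4.7 kcal/mol too low.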